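Groups on the reacting atoms, straight from the drawing: `N#CC[N:5]=[N+:6]=[N-:3].COB(OC)[C:2]#[CH:9]>>COB(OC)[c:2]1[n:5](CC#N)[n:6][n:3][cH:9]1`. On the azide side, N5 carries a cyanomethyl group: a methylene is bonded to N5, and the cyano group hangs on that methylene. N6 sits between N5 and N3 and bears no substituent; it is drawn with the formal plus charge. N3 is the end nitrogen, bonded to N6 alone, and it is drawn with the formal minus charge. On the alkyne side, C2 carries a boron atom, and that boron carries two methoxy groups. C9 is the terminal carbon and bears one hydrogen. The two reactants on their own, for quick reference: `N#CCN=[N+]=[N-]` and `C#CB(OC)OC`.

The step drawn here, read from left to right, is a 1,3-dipolar cycloaddition of an azide to an alkyne.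

Now the account of the step, atom by atom. The azide brings a chain of three nitrogens, N5, N6 and N3. The alkyne brings a pair of carbons, C2 and C9. Two new bonds are needed to join them: N5-C2 forms, and N3-C9 forms. Each end of the nitrogen chain ties to one carbon of the pair, so the open pieces close into one ring. The product `COB(OC)[c:2]1[cH:9][n:3][n:6][n:5]1CC#N` has a five-membered ring of three nitrogens and two carbons, a triazole. Walking round it from the boron-bearing carbon: C2, N5, N6, N3, C9, and back to C2.

No bond breaks as drawn, and that is worth keeping straight. Every pair of atoms bonded in the reactants is still bonded in the product. C2-C9 is a triple bond in the alkyne and a ring bond in the product. N6-N3 belongs to the azide chain on the left and to the ring on the right.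

Where the groups land: N5 keeps its cyanomethyl group and C2 keeps its boron, and these two atoms are now neighbours in the ring. C9 keeps its hydrogen and is bonded to N3. No bond changes inside the cyano group or the methoxy groups, and the bond from C2 to boron stays in place.

Energies are electronic, at B3LYP-D3(BJ)/def2-SVP in the gas phase, counted from the complex of the two partners; how far a bond has come means the share made of its change in Wiberg bond order between the path's two ends. 16.5 kcal/mol up to the saddle point, -68.1 kcal/mol from end to end of the path. At the saddle point N5-C2 measures 2.30 Å (bond order 0.22) and N3-C9 measures 2.00 Å (bond order 0.39). On the mean the two forming bonds have come 23% of their way at the saddle point; the 145 steps of its class computed alike show a median of 22%, eight of ten between 21% and 24%: this step lies at the upper edge of that span, within a point of its end. Halved at the median of their reaction energies, -66.6 kcal/mol, these steps show a median of 21% at the saddle points of the more downhill half and of 22% in the other half: within a point of each other: in this class the two halves do not part; this step is of the more downhill half. From class to class: of the 87 classes computed alike, the third whose median reaction energies are the most downhill (-107.9 kcal/mol to -31.5 kcal/mol) has its classes' saddle points at a median of 27%, the middle third 39%, the third at the uphill end (-9.5 kcal/mol to +39.7 kcal/mol) 51%; this step's class, at -66.6 kcal/mol, is of the first third; for related steps textbooks know this direction, the more downhill the earlier the saddle point, as the Hammond postulate. Eight of ten or more of the steps of this step's class keep within 2 points of its median; allow for as much on a next step of the class.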